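Student: How high is the barrier when `[CH2:7]=[CH:9][CH:8]=[CH2:1]` adds to `C[C:3]1=[CH:4]CCC1=O`, and what does the transition state look like?

Tutor: Let us begin where a forecaster began who saw nothing but the drawn structures. The forecaster thought at once of a cycloaddition in which the two ends of the four-carbon chain would bind the ring's carbon-carbon double bond. Before we follow that reasoning we need names, and partner A is `[CH2:7]=[CH:9][CH:8]=[CH2:1]`, which bears C1, C7, C8 and C9, and partner B is `C[C:3]1=[CH:4]CCC1=O`, which bears C3 and C4. The whole change, with its labels, is `[CH2:7]=[CH:9][CH:8]=[CH2:1].C[C:3]1=[CH:4]CCC1=O>>C[C@:3]12C(=O)CC[C@H:4]1[CH2:1][CH:8]=[CH:9][CH2:7]2`. Reading the drawing, C7-C3 forms and C1-C4 forms, so a new six-membered ring is fused onto the five-membered one. C3 carries the methyl group and sits next to the carbonyl carbon. C4 stands one position further from the carbonyl carbon and carries a hydrogen.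

The forecaster reasoned that the two new bonds should be unequal at the saddle point. It reasoned that C3 would be the harder carbon to reach, since C3 bears the methyl group and would end up with four carbon neighbours. The forecaster also thought that the empty orbital of the ring ketone should weigh more heavily on C4 than on C3. C1-C4 was therefore expected to be the shorter contact, and C7-C3 was expected to be clearly the longer one. For the height of the climb, the forecaster argued from what a plain four-carbon chain and a ring ketone of this type should need once two molecules have to become one. It reasoned that the methyl group on C3 would add to that cost, and that it would also weaken the pull of the ring's double bond on electrons. As to the position of the saddle point, the forecaster thought that the chain would have to fold before it could react; with one bond expected to be still far from made, it judged the transition state to be central.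

Now to what the calculation says, starting with geometry. The reacting atoms form a ring of six atoms at the saddle point, in the endo arrangement, and the path has a single stage. At the methyl-bearing carbon, the optimised structure has C7-C3 measuring 2.43 Å at the transition state. The forecast of 2.55 Å for C7-C3 came out 0.12 Å too long, which counts as a hit. At the other end of the chain we find C1-C4 measuring 2.09 Å. On this second contact, the forecast of 2.15 Å for C1-C4 came out 0.06 Å too long, which counts as a hit.

Lengths alone do not tell how much bonding is in place, and for that we need a definition: by bond order is meant the Wiberg bond order in the IAO basis, by charge the IAO charge, at B3LYP-D3(BJ)/def2-SVP. With that settled, C7-C3 stands at 26% of its change in bond order at the transition state, while C1-C4 stands at 45% of its change in bond order. Over the pair, the two forming bonds have made 36% of their change in bond order on average. Concerning where the saddle point lies along the path: the blind forecast that the transition state would be central does not hold: this is an early transition state.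

The remaining question is the energy, and a convention has to be fixed beforehand: unless something else is named, an energy here is a free energy (low modes after Grimme, 1 atm) at B3LYP-D3(BJ)/def2-TZVP on geometries from B3LYP-D3(BJ)/def2-SVP in the gas phase, and a barrier is counted from the separated molecules. A look at the parts is helpful before the full figure. In the split between deformation and mutual attraction, the 20.7 kcal/mol of electronic energy to distort partner A, the 12.9 kcal/mol of electronic energy to distort partner B and the electronic interaction energy of -18.6 kcal/mol between them add up to the barrier of 15.0 kcal/mol in electronic energy above the separated molecules at B3LYP-D3(BJ)/def2-SVP in the gas phase. Your question about the height is best answered in free energy, and here the computation arrives at a barrier in free energy (low modes after Grimme, 1 atm) above the separated molecules at B3LYP-D3(BJ)/def2-TZVP//B3LYP-D3(BJ)/def2-SVP in the gas phase that comes to 34.8 kcal/mol. Set against that number, the blind forecast of 29.0 kcal/mol for the barrier in free energy (low modes after Grimme, 1 atm) above the separated molecules at B3LYP-D3(BJ)/def2-TZVP//B3LYP-D3(BJ)/def2-SVP in the gas phase came out 5.8 kcal/mol too low.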